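`C[C:8]#[N+:2][O-:7].C1CC1[C:3]#[CH:6]`

A methyl group sits on C8 of the first molecule, and C8 is joined by a triple bond to N2, which bears O7. N2 carries a formal positive charge and O7 a formal negative charge. In the second molecule, a cyclopropyl ring sits on C3, and C3 is joined by a triple bond to C6, which carries one hydrogen. Drawn in full, the step is `C[C:8]#[N+:2][O-:7].C1CC1[C:3]#[CH:6]>>C[c:8]1[n:2][o:7][cH:6][c:3]1C1CC1`.

The step drawn here, read from left to right, is a 1,3-dipolar cycloaddition of a nitrile oxide to an alkyne.

The first molecule brings three atoms to the new ring, C8, N2 and O7, and the second brings two, C3 and C6. Two bonds form, C8-C3 and O7-C6, so the product holds a ring of five atoms, which runs C8, N2, O7, C6, C3 and back to C8. The methyl group and the cyclopropyl ring take no part in that ring: each stays on its carbon, and the two carbons are neighbours. The hydrogen stays on C6, next to O7. The bonds N2-O7, C8-N2 and C3-C6 all lie in the new ring as well.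

From here the account turns from the drawing to the calculation. Unless the sentence names something else, read every energy as electronic energy at B3LYP-D3(BJ)/def2-SVP in the gas phase and every barrier as measured from the complex of the two partners. Likewise, bond orders are Wiberg bond orders in the IAO basis.

Where does the transition state lie? 25% of the stretch of the path in which the bonds change lies before the transition state. The atoms to look at are C8 and C3, and O7 and C6. At 25% of the stretch of the path in which the bonds change, the electronic energy at B3LYP-D3(BJ)/def2-SVP in the gas phase is 17.9 kcal/mol above the complex of the two partners, with C8-C3 at 2.23 Å (bond order 0.26), O7-C6 at 2.30 Å (0.22).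

How high is the barrier? The calculation finds a 17.9 kcal/mol barrier at B3LYP-D3(BJ)/def2-SVP in the gas phase, in electronic energy, above the complex of the two partners. Beside it stands a 20.6 kcal/mol barrier at ωB97M-V/def2-TZVP//B3LYP-D3(BJ)/def2-SVP in the gas phase, in electronic energy, above the complex of the two partners.

How far have the two forming bonds come at the transition state? The two forming bonds have made 20% of their change in bond order at the transition state, on average: by that measure (under 40% early, over 60% late) it is early; where it lies on the way, in per cent of the stretch, is another measure.

Along the path the bonds change in one stage.

What lengths and bond orders do C8-C3 and O7-C6 show on the far side of the transition state? At 74% of the stretch of the path in which the bonds change, the electronic energy at B3LYP-D3(BJ)/def2-SVP in the gas phase is 26.8 kcal/mol below the complex of the two partners, with C8-C3 at 1.63 Å (bond order 0.98), O7-C6 at 1.81 Å (0.81).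

From the point at 74% of that stretch the energy has 47.1 kcal/mol yet to fall to the minimum at the product end of the path. The step as a whole has a reaction energy of -73.9 kcal/mol at B3LYP-D3(BJ)/def2-SVP in the gas phase, in electronic energy, between the minima at the two ends of the path.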